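Start with the ring of atoms in which the bonds change. Follow the labels in `COC(OC)[C@:9](C)([CH2:6][CH:4]=[CH2:1])[CH:2]=[CH2:5]`: C1, C4, C6, C9, C2, C5. C1 and C4 are the two carbons of the allyl double bond, C6 is the methylene carbon that ties the allyl group to C9, and C9 carries a methyl group, the dimethoxymethyl group and the vinyl group made of C2 and C5. What is missing to close that chain of six carbons? A bond between its two ends, C1 and C5.

Now read the product, `COC(OC)/[C:9](C)=[CH:2]/[CH2:5][CH2:1][CH:4]=[CH2:6]`. C1-C5 forms. C6-C9 breaks. C4-C6 rises to a double bond and C9-C2 rises to a double bond, while C1-C4 drops to a single bond and C2-C5 drops to a single bond. You see that every atom of the chain takes part, and that the molecule stays in one piece. At the saddle point the reacting atoms form a ring of six atoms, and its shape in the optimised structure is a chair.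

What do you still need to know? How high is the barrier? How much energy does the step release or take up? And how far does the answer depend on the level that is asked? Before any energy, the convention: the level is B3LYP-D3(BJ)/def2-SVP in the gas phase and the energies are given in electronic energy, unless something else is named; a barrier is counted from the reactant at its lowest located minimum.

For the climb to the chair, the calculation finds a barrier in electronic energy above the reactant at its lowest located minimum at B3LYP-D3(BJ)/def2-SVP in the gas phase that comes to 29.2 kcal/mol. Across the whole step it gives a -3.6 kcal/mol reaction energy in electronic energy between the separate, relaxed molecules of the two sides at B3LYP-D3(BJ)/def2-SVP in the gas phase.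

Now leave the optimised structures untouched and put the same questions again. What comes out? The result is a barrier in electronic energy above the reactant at its lowest located minimum at PBE0-D3(BJ)/def2-SVP//B3LYP-D3(BJ)/def2-SVP in the gas phase that comes to 30.9 kcal/mol. As for the shift, going from B3LYP-D3(BJ)/def2-SVP to PBE0-D3(BJ)/def2-SVP//B3LYP-D3(BJ)/def2-SVP, in electronic energy in the gas phase, raises the barrier, counted from the reactant at its lowest located minimum, by 1.7 kcal/mol. For the two sides of the step you get a -3.9 kcal/mol reaction energy in electronic energy between the separate, relaxed molecules of the two sides at PBE0-D3(BJ)/def2-SVP//B3LYP-D3(BJ)/def2-SVP in the gas phase.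

Then ask once again, with the structures still untouched. Here the saddle point stands at a barrier in electronic energy above the reactant at its lowest located minimum at ωB97X-D/def2-SVP//B3LYP-D3(BJ)/def2-SVP in the gas phase that comes to 36.0 kcal/mol. The two sides are separated by a -3.3 kcal/mol reaction energy in electronic energy between the separate, relaxed molecules of the two sides at ωB97X-D/def2-SVP//B3LYP-D3(BJ)/def2-SVP in the gas phase. And the shift this time? Going from B3LYP-D3(BJ)/def2-SVP to ωB97X-D/def2-SVP//B3LYP-D3(BJ)/def2-SVP, in electronic energy in the gas phase, raises the barrier, counted from the reactant at its lowest located minimum, by 6.8 kcal/mol.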